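`CC[N+:6](=[CH2:3])[O-:7].FC(F)[C:1]#[CH:2]>>CC[N:6]1[CH2:3][CH:2]=[C:1](C(F)F)[O:7]1`

`CC[N+:6](=[CH2:3])[O-:7].Fc1ccccc1[C:1]#[CH:2]>>CC[N:6]1[CH2:3][CH:2]=[C:1](c2ccccc2F)[O:7]1`

Taken from left to right as drawn, each of the two reactions is a 1,3-dipolar cycloaddition of a nitrone to an alkyne.

Same in both: the nitrone `[CH2:3]=[N+:6]([O-:7])CC` on the left-hand side. N6 carries the ethyl group, a double bond to the methylene carbon C3 and a single bond to O7, with a formal plus charge on N6 and a formal minus charge on O7. Its partner in each case is a terminal alkyne: C1 triple-bonded to C2, with a hydrogen on C2.

The right-hand side of each reaction is one uncharged molecule, a ring of five atoms running N6, C3, C2, C1, O7. Two new bonds to note: C3-C2 forms and O7-C1 forms. Then C3-N6 drops to a single bond, and C2-C1 drops to a double bond. Every atom pair bonded on the left is still bonded on the right.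

Now the one change. The difluoromethyl member has a difluoromethyl group on C1. The 2-fluorophenyl member has a 2-fluorophenyl group there instead, attached through a ring carbon, with the fluorine on the neighbouring ring carbon. On both sides, the group stands directly on C1, an atom whose bonds change. On the left C1 is the alkyne carbon; on the right it is the ring carbon bonded to O7 and double-bonded to C2.

Neither the level nor the medium changes: each number is a reaction energy at B3LYP-D3(BJ)/def2-SVP in the gas phase; structures are not part of the comparison: reactants and products are those of B3LYP-D3(BJ)/def2-SVP, and so are the harmonic frequencies; right-hand side less left-hand side, taken between the separate, relaxed molecules of the two sides: that is either member's reaction energy; which member has the lower, that is the more negative, reaction energy is said only for differences above 1.0 kcal/mol; the conditions behind a free energy are an ideal gas at 1 atm for each molecule, and 298.15 K; a product that is one molecule has less free motion than the two reactants had, and only the free energy counts that loss of entropy.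

For the reaction energy in electronic energy the calculation returns -53.9 kcal/mol for the difluoromethyl member and -51.7 kcal/mol for the 2-fluorophenyl member, so that the difluoromethyl member lies 2.2 kcal/mol lower.

The difluoromethyl member has a reaction energy of -36.6 kcal/mol in free energy, the 2-fluorophenyl member one of -34.4 kcal/mol; the difluoromethyl member's reaction energy is the lower of the two, by 2.2 kcal/mol.

Subtracting the difluoromethyl member's reaction energy from the 2-fluorophenyl member's gives the energy of a formal exchange: the 2-fluorophenyl member's reaction forwards, the difluoromethyl member's backwards.

As the kind of energy changes, the difluoromethyl member's reaction energy shifts by +17.3 kcal/mol, the 2-fluorophenyl member's by +17.3 kcal/mol: the difference stays at +2.2 kcal/mol, the same to the tenth.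

Within the class (480 counted pairs from 459 reactions), one reaction energy shifts by 16.8 kcal/mol and a pair's difference by 0.5 kcal/mol (median sizes); in eight pairs out of ten the difference changes by 1.1 kcal/mol at most; of 313 pairs with a lower member in electronic energy, that member is still the lower in free energy in 283, the other one in none, and the call is too close in 30; this pair was itself counted for the class.

On a further pair from this class, the difference in electronic energy is kept as the estimate in free energy, with 1.1 kcal/mol either way covering eight cases out of ten; the ranking is kept in 283 of 313 ranked pairs; single reaction energies are shifted at least twice as much, 16.8 kcal/mol against 0.5 kcal/mol in the median; the counts compare one setting with the other and give no verdict on the harmonic treatment.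

In this pair the difference is the same to the tenth at both settings, within the rule's 1.1 kcal/mol; in electronic energy as in free energy, the lower reaction energy belongs to the difluoromethyl member.

How often such an estimate holds was counted on some computed cases of the class; for further cases it may hold less often.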